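A: Start with what is drawn: `N#CC[C:3]#[N+:6][CH-:2]/[CH:10]=[CH:4]\[CH3:8]>>N#CC/[CH:3]=[N:6]/[CH:2]=[CH:10]\[CH:4]=[CH2:8]`

B: What sits on the reacting atoms?

A: C3 carries a cyanomethyl group and no hydrogen, and it is triple-bonded to N6. N6 bears the formal positive charge and C2, its neighbour, the formal negative one. C2 carries the vinyl unit of C10 and C4. C4 carries the methyl group C8, and H8 is one of the three hydrogens on C8.

B: And the right-hand side?

A: There C3 carries the former H8 and is double-bonded to N6, and the chain ends in a methylene group at C8.

B: Which bonds change, then?

A: H8-C8 breaks and H8-C3 forms. C8-C4 rises to a double bond, C10-C2 rises to a double bond, and C4-C10 drops to a single bond.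

A: As drawn, from left to right, this step is a [1,6] shift of hydrogen from a methyl group, cis to the dipole on the far carbon of the vinyl group, to the nitrile carbon of a C-vinyl nitrile ylide, giving a 2-azatriene.

B: How high does the saddle point lie? How far does that figure move with the starting point, with the level, with the medium?

A: Unless something else is named, barriers are counted from the reactant at its lowest located minimum and given in electronic energy, in the gas phase, at ωB97M-V/def2-TZVP//B3LYP-D3(BJ)/def2-SVP. The calculation arrives at a barrier that comes to 17.0 kcal/mol in electronic energy above the reactant at its lowest located minimum at ωB97M-V/def2-TZVP//B3LYP-D3(BJ)/def2-SVP in the gas phase.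

B: What about the minimum at the other zero, the end of the path itself?

A: There the step shows a barrier that comes to 15.6 kcal/mol in electronic energy above the minimum at the reactant end of the path at ωB97M-V/def2-TZVP//B3LYP-D3(BJ)/def2-SVP in the gas phase.

B: What do other levels make of the same geometries?

A: One set of structures, the saddle point and the minima on both sides as optimised at B3LYP-D3(BJ)/def2-SVP, gives a barrier in electronic energy above the reactant at its lowest located minimum in the gas phase of 14.0 kcal/mol at B3LYP-D3(BJ)/def2-SVP, 15.6 kcal/mol at B3LYP-D3(BJ)/def2-TZVP, 16.2 kcal/mol at M06-2X/6-31G(d), 16.5 kcal/mol at ωB97X-D/def2-TZVP and 17.0 kcal/mol at ωB97M-V/def2-TZVP.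

B: What is the shift against the level of the geometry, with the basis set alone changed?

A: In electronic energy in the gas phase, the change from B3LYP-D3(BJ)/def2-SVP to B3LYP-D3(BJ)/def2-TZVP//B3LYP-D3(BJ)/def2-SVP raises the barrier, counted from the reactant at its lowest located minimum, by 1.6 kcal/mol.

B: And with another functional?

A: In electronic energy in the gas phase, the change from B3LYP-D3(BJ)/def2-SVP to M06-2X/6-31G(d)//B3LYP-D3(BJ)/def2-SVP raises the barrier, counted from the reactant at its lowest located minimum, by 2.2 kcal/mol. Next, in electronic energy in the gas phase, the change from B3LYP-D3(BJ)/def2-SVP to ωB97X-D/def2-TZVP//B3LYP-D3(BJ)/def2-SVP raises the barrier, counted from the reactant at its lowest located minimum, by 2.5 kcal/mol.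

B: What does a polar continuum do?

A: At B3LYP-D3(BJ)/def2-SVP, in electronic energy, a conductor-like polarizable continuum model of acetonitrile in place of the gas phase moves the barrier, counted from the reactant at its lowest located minimum, by 0.9 kcal/mol: the two values count as about the same. With the second model, at B3LYP-D3(BJ)/def2-SVP, in electronic energy, the SMD (solvation model based on density) continuum model of acetonitrile in place of the gas phase raises the barrier, counted from the reactant at its lowest located minimum, by 1.4 kcal/mol.

B: And a nonpolar one?

A: At B3LYP-D3(BJ)/def2-SVP, in electronic energy, a conductor-like polarizable continuum model of toluene in place of the gas phase moves the barrier, counted from the reactant at its lowest located minimum, by 0.6 kcal/mol: the two values count as about the same. With the second model, at B3LYP-D3(BJ)/def2-SVP, in electronic energy, the SMD (solvation model based on density) continuum model of toluene in place of the gas phase raises the barrier, counted from the reactant at its lowest located minimum, by 1.1 kcal/mol.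

B: Where does the step lead?

A: The step ends with a reaction energy that comes to -20.4 kcal/mol in electronic energy between the minima at the two ends of the path at ωB97M-V/def2-TZVP//B3LYP-D3(BJ)/def2-SVP in the gas phase. The path also shows a reaction energy that comes to -15.6 kcal/mol in electronic energy between the minima at the two ends of the path at B3LYP-D3(BJ)/def2-SVP in the gas phase.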